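Which bonds have to be made and broken in `N#C[CH2:6][C:2](=O)[CH:8]=[N+:7]=[N-:4]>>N#C[CH2:6][CH:8]=[C:2]=O.[N:7]#[N:4]`? C6-C8 forms; C6-C2 and C8-N7 break.

As drawn, from left to right, this step is a Wolff rearrangement.

What is the starting molecule? It is a diazo ketone. C2 is the carbonyl carbon, bonded to the oxygen, to C6 and to C8. C6 is a methylene carbon that carries the cyano group. C8 bears one hydrogen and the diazo group, with N7 formally positive and N4 formally negative.

What is new in the products? C2-C8 rises to a double bond in the ketene `N#C[CH2:6][CH:8]=[C:2]=O`. C2 now bears the oxygen and C8, and C8 bears C6 and its hydrogen. N7 and N4 leave as dinitrogen, `N#N`, drawn with a triple bond.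

Gas phase, electronic energies, barriers from the reactant at its lowest located minimum; the geometries come from B3LYP-D3(BJ)/def2-SVP.

At B3LYP-D3(BJ)/def2-SVP this step's barrier is 47.6 kcal/mol, at B3LYP-D3(BJ)/def2-TZVP 42.0 kcal/mol: a move by -5.6 kcal/mol.

In its class, 107 steps computed alike, the same change comes to -5.7 kcal/mol in the median and to between -6.2 kcal/mol and -4.9 kcal/mol in eight of ten: this step lies inside that span.

What carries over to a next step computed alike is the barrier at B3LYP-D3(BJ)/def2-SVP plus the class's median, with an allowance of 0.8 kcal/mol, as an estimate of the barrier at B3LYP-D3(BJ)/def2-TZVP: of the steps counted, eight of ten or more bear that out.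

This step's own barriers, 47.6 kcal/mol at B3LYP-D3(BJ)/def2-SVP and 42.0 kcal/mol at B3LYP-D3(BJ)/def2-TZVP, differ by 5.6 kcal/mol; the sum with the median, 41.9 kcal/mol, is 0.1 kcal/mol off, within the allowance.

This step is one of the 107 steps counted.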